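The forecaster thought at once of one end of `[CH2:2]=[N+:8]([O-:1])CC` and the other adding across the double bond of `[CH:9]1=[CH:7]C1`. Let us put the atoms on the whiteboard before we go on. On one molecule we have an oxygen, O1, bearing the formal negative charge, a nitrogen, N8, bearing the positive one and an ethyl group, and a methylene carbon, C2, drawn with a double bond to N8. On the other we have a three-membered ring whose double bond joins C7 and C9. In the product `CC[N:8]1[CH2:2][C@@H:7]2C[C@@H:9]2[O:1]1` C2-C7 forms and O1-C9 forms, and a five-membered ring is drawn fused to the three-membered one. To fix our names: partner A is `[CH2:2]=[N+:8]([O-:1])CC`, which bears O1, C2 and N8, and partner B is `[CH:9]1=[CH:7]C1`, which bears C7 and C9.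

Now the reasoning from the structures alone. The forecaster reasoned that the small ring should make its double bond very reactive, and that this should push the barrier down against that of a simple alkene. It reasoned that bringing two molecules together would carry an entropic cost, which it expected to offset the gain. The forecaster judged the double bond of the small ring to be symmetric and unpolarised, so it expected only a small difference between the two new bonds. It reasoned that the open methylene carbon would bond more readily than the oxygen end, so it expected the carbon-carbon distance to be the shorter of the two at the saddle point. The forecaster argued that so much energy should be released that the transition state would lie early.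

We turn to the geometry of the exo saddle point, where the reacting atoms form a ring of five atoms. For the carbon-carbon contact, the optimised structure has C2-C7 measuring 2.32 Å at the transition state, and the forecast of 2.15 Å for C2-C7 is 0.17 Å shorter than the calculated value. The oxygen end comes next, and there we find O1-C9 measuring 2.22 Å. On that distance: the forecast of 2.25 Å for O1-C9 is 0.03 Å longer than the calculated value and counts as a hit. The guess that the carbon-carbon distance would be the shorter of the two does not hold. For scale, the finished ring shows C2-C7 measuring 1.53 Å at the product end of the path and O1-C9 measuring 1.41 Å.

How far have the bonds come by then? A word on our terms: by bond order is meant the Wiberg bond order in the IAO basis, by charge the IAO charge, at B3LYP-D3(BJ)/def2-SVP. In the calculation C2-C7 has covered 26% of the way to its product bond order at the transition state, and O1-C9 has covered 24% of the way to its product bond order. We write beside them that C2-C7 and O1-C9 are about equally far along at the transition state, with a synchronicity of 0.95 at the transition state. The bonds drawn inside the two partners have answered too, and we read C2-N8 with a bond order of 1.45 at the transition state, C7-C9 with a bond order of 1.62 and N8-O1 with a bond order of 1.25. As to where the saddle point sits on the path, the blind forecast that the transition state would be early holds: this is an early transition state.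

That leaves the energies. Our convention for them goes in the corner of the whiteboard: unless something else is named, an energy here is a free energy (low modes after Grimme, 1 M) at PBE0-D3(BJ)/def2-TZVP on geometries from B3LYP-D3(BJ)/def2-SVP in the gas phase, and a barrier is counted from the separated molecules. The overall change comes out as a -43.1 kcal/mol reaction energy in free energy (low modes after Grimme, 1 M) between the separate, relaxed molecules of the two sides at PBE0-D3(BJ)/def2-TZVP//B3LYP-D3(BJ)/def2-SVP in the gas phase. How high is the climb to the saddle point? The computed profile has a 15.0 kcal/mol barrier in free energy (low modes after Grimme, 1 M) above the separated molecules at PBE0-D3(BJ)/def2-TZVP//B3LYP-D3(BJ)/def2-SVP in the gas phase. The blind forecast of 18.0 kcal/mol for the barrier in free energy (low modes after Grimme, 1 M) above the separated molecules at PBE0-D3(BJ)/def2-TZVP//B3LYP-D3(BJ)/def2-SVP in the gas phase lies 3.0 kcal/mol over the calculated value.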